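What sits on the reacting atoms has to be settled before anything else. The reaction as drawn is `O=[C:3]=[C:7](F)F.CN(C)C(=O)[C:8]#[CH:6]>>CN(C)C(=O)[C:8]1=[CH:6][C:3](=O)[C:7]1(F)F`. On one molecule C7 carries two fluorine atoms and C3 carries the oxygen, and these two carbons are joined by a double bond. On the other molecule C8 carries the dimethylamide group and C6 carries a hydrogen, and these two carbons are joined by a triple bond. As drawn, from left to right, this step is a [2+2] cycloaddition of a ketene with an alkyne to a cyclobutenone. Two bonds form, C7-C8 and C3-C6, C7-C3 drops to a single bond, and C6-C8 drops to a double bond.

The drawing stops there, and it names no energy. How high is the saddle point between these molecules? Is "the barrier" one number at all, or does it depend on what is held fixed and what is changed? A height needs its terms stated: the level is ωB97M-V/def2-TZVP//B3LYP-D3(BJ)/def2-SVP in the gas phase, the energies are given in electronic energy and a barrier is counted from the separated molecules, unless something else is named. With those terms in place, the calculation finds a 9.8 kcal/mol barrier at ωB97M-V/def2-TZVP//B3LYP-D3(BJ)/def2-SVP in the gas phase, in electronic energy, above the separated molecules.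

Now the doubt worth testing: does that figure belong to the structures alone, or also to the method? The optimised geometries can stay as they are while the energy method is swapped. With the saddle point and the minima on both sides kept as optimised at B3LYP-D3(BJ)/def2-SVP, the barrier in electronic energy above the separated molecules in the gas phase comes to 3.8 kcal/mol at B3LYP-D3(BJ)/def2-SVP, 9.8 kcal/mol at ωB97X-D/6-311+G(d,p), 10.8 kcal/mol at ωB97X-D/def2-TZVP and 9.8 kcal/mol at ωB97M-V/def2-TZVP. What does each swap amount to, against the method that produced the geometries? In electronic energy in the gas phase, the change from B3LYP-D3(BJ)/def2-SVP to ωB97X-D/6-311+G(d,p)//B3LYP-D3(BJ)/def2-SVP raises the barrier, counted from the separated molecules, by 6.0 kcal/mol. And the remaining pairing of method and basis? In electronic energy in the gas phase, the change from B3LYP-D3(BJ)/def2-SVP to ωB97X-D/def2-TZVP//B3LYP-D3(BJ)/def2-SVP raises the barrier, counted from the separated molecules, by 7.0 kcal/mol.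

One thing remains to be known: where the step leads. The drawn product is `CN(C)C(=O)C1=CC(=O)C1(F)F`, with a ring of four carbons. What separates the two ends of the path in energy? The step has a reaction energy of -64.9 kcal/mol at B3LYP-D3(BJ)/def2-SVP in the gas phase, in electronic energy, between the minima at the two ends of the path. It also has a reaction energy of -66.3 kcal/mol at ωB97M-V/def2-TZVP//B3LYP-D3(BJ)/def2-SVP in the gas phase, in electronic energy, between the minima at the two ends of the path.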